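Question: for the step `CC(C)/[CH:2]=[CH:6]/[O:5][CH2:4][C:8]#[CH:3]>>CC(C)[C@@H:2]([CH:3]=[C:8]=[CH2:4])[CH:6]=[O:5]`, which bonds change, where does the transition state lie and how high is the barrier?

C2 carries the isopropyl group and is double-bonded to C6, and C6 carries the ether oxygen O5. O5 is joined to the methylene carbon C4, and C4 sits on the alkyne carbon C8, whose triple bond runs to the terminal carbon C3. The chain C2, C6, O5, C4, C8, C3 has six atoms, and C2-C3 joins its two ends. In the drawing, C2-C3 forms and O5-C4 breaks, while C6-O5 rises to a double bond, C2-C6 drops to a single bond, C3-C8 drops to a double bond and C4-C8 rises to a double bond. The drawn product holds an allene made of C3, C8 and C4, next to an aldehyde group made of C6 and O5.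

The step drawn here, read from left to right, is a propargyl Claisen-type [3,3]-sigmatropic rearrangement to an allene.

The forecaster reasoned that bending the linear alkyne would cost some energy, but that the alkyne terminus should be easy to attack. The forecaster reasoned that O5-C4 would change before C2-C3, since the oxygen lone pair and the developing carbonyl should ease its stretching. One would expect a central transition state from these structures, with the exothermic drive pulling it one way and the bending alkyne resisting. The forecaster pictured one stage with a single saddle and no intermediate.

Bond orders are Wiberg bond orders in the IAO basis. For the energies that come next, barriers are counted from the minimum at the reactant end of the path; unless something else is named they are given in electronic energy, in the gas phase, at B3LYP-D3(BJ)/def2-SVP.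

Where does the transition state lie? The transition state lies at 41% of the stretch of the path in which the bonds change. The atoms to look at there are those of C2-C3 and O5-C4. 41% into the stretch of the path in which the bonds change, the electronic energy at B3LYP-D3(BJ)/def2-SVP in the gas phase stands at 26.0 kcal/mol above the minimum at the reactant end of the path; C2-C3 is 2.16 Å long (bond order 0.35), O5-C4 is 1.76 Å long (0.55). On the position of this saddle point, the blind forecast that the transition state would be central does not hold: the two forming and breaking bonds have made 39% of their change in bond order at the transition state, on average: by that measure (under 40% early, over 60% late) it is early; where it lies on the way, in per cent of the stretch, is another measure.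

How high is the barrier? The calculation gives a barrier in electronic energy above the minimum at the reactant end of the path at ωB97M-V/def2-TZVP//B3LYP-D3(BJ)/def2-SVP in the gas phase that comes to 30.2 kcal/mol. Beside it stands a barrier in electronic energy above the minimum at the reactant end of the path at B3LYP-D3(BJ)/def2-SVP in the gas phase that comes to 26.0 kcal/mol. The blind forecast of 29.0 kcal/mol for the barrier in electronic energy above the minimum at the reactant end of the path at B3LYP-D3(BJ)/def2-SVP in the gas phase came out 3.0 kcal/mol too high.

Do C2-C3 and O5-C4 change together or one after the other? O5-C4 is half changed at 45% of the stretch of the path in which the bonds change, and C2-C3 is half changed at 50% of that stretch. The blind forecast that O5-C4 would change before C2-C3 along the path stays open: the calculation does not settle it. As for the form of the path as a whole, the forecast that the path would run in one stage holds: along the path the bonds change in one stage.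

Beyond the transition state the bonds to look at are again C2-C3 and O5-C4. 97% into the stretch of the path in which the bonds change, the electronic energy at B3LYP-D3(BJ)/def2-SVP in the gas phase stands at 6.5 kcal/mol below the minimum at the reactant end of the path; C2-C3 is 1.58 Å long (bond order 0.92), O5-C4 is 2.42 Å long (0.04). At 97% of that stretch the path is not yet at its end: the energy there lies 17.8 kcal/mol above the minimum at the product end of the path. The calculation finds a reaction energy of -24.3 kcal/mol in electronic energy between the minima at the two ends of the path at B3LYP-D3(BJ)/def2-SVP in the gas phase.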